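`Fc1cccc([C@H:4]2[CH:5]=[CH:7][CH2:6]2)c1`

C4-C6 has to be broken, and C4-C5, C7-C6 and C5-C7 have to be rewritten, in `Fc1cccc([C@H:4]2[CH:5]=[CH:7][CH2:6]2)c1>>Fc1cccc(/[CH:4]=[CH:5]\[CH:7]=[CH2:6])c1`. As drawn, from left to right, this step is an electrocyclic ring opening of a cyclobutene. The reactant carries a meta-fluorophenyl substituent on its four-membered ring, which runs from C4 through C5, C7 and C6 and back to C4. C5 and C7 are the two alkene carbons of the ring, joined by a double bond, and each bears one hydrogen. C6 is a ring methylene carbon with two hydrogens, bonded to C7 on one side and to C4 on the other. C4 is the saturated ring carbon that bears the aryl group and one hydrogen, and it is drawn as a stereocentre of defined configuration. The fluorine stands on the benzene ring, meta to the ring carbon that holds C4, and is attached to none of the four labelled atoms. Of the ring bonds, C4-C6 breaks, and it is the one bond lost in this step. No bond forms between atoms that were unbonded, and no hydrogen changes its carbon. C4-C5 rises to a double bond, C7-C6 rises to a double bond, and C5-C7 drops to a single bond. The product is an open-chain conjugated diene: C6 is now a terminal methylene end, and C4 is an alkene carbon that holds the aryl group, drawn cis to C7 across C4-C5, with its stereocentre gone. Both barriers are electronic energies in the gas phase, counted from the reactant at its lowest located minimum, on geometries from B3LYP-D3(BJ)/def2-SVP. -0.9 kcal/mol: by so much this step's barrier moves from B3LYP/def2-SVP, 36.5 kcal/mol, to B3LYP-D3(BJ)/def2-SVP, 35.6 kcal/mol. Among the 208 steps of its class computed alike the median move is -0.7 kcal/mol; between -1.0 kcal/mol and +0.1 kcal/mol lie eight of ten: this step lies inside that span. The barrier at B3LYP/def2-SVP with the class's median added came within 0.8 kcal/mol of the barrier at B3LYP-D3(BJ)/def2-SVP in eight of ten or more of these steps: allow for as much on a next step of the class. For this step the sum is 35.8 kcal/mol and the barrier at B3LYP-D3(BJ)/def2-SVP 35.6 kcal/mol: 0.2 kcal/mol apart, within the allowance.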